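We begin with the drawing: `[N-:6]=[N+:5]=[O:7].c1ccc([C:3]#[CH:2])nc1>>c1ccc(-[c:3]2[n:6][n:5][o:7][cH:2]2)nc1`. A pyridyl group sits on C3 of the alkyne, joined through the ring carbon next to the ring nitrogen, and C2 at the other end carries a hydrogen. In the other molecule N5 stands in the middle and bears the formal positive charge, with O7 at one end and N6, bearing the formal negative charge, at the other. In the product O7-C2 and N6-C3 are new bonds, and C2, C3, N6, N5 and O7 make up a five-membered ring.

The step drawn here, read from left to right, is a 1,3-dipolar cycloaddition of nitrous oxide to an alkyne.

The forecaster reasoned that nitrous oxide would be a poor dipole and that bending it into shape would cost a good deal of energy. It reasoned that the pyridyl group on C3 would help the alkyne by a small amount. The forecaster thought that trading the triple bond for two new bonds and a ring would release energy. It reasoned that the stabilization given up by the dipole and the weak nitrogen-oxygen link in the ring would temper that release.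

Before we write any energy on the board, we fix one convention: the setting, unless another is named: electronic energy, ωB97M-V/def2-TZVP//B3LYP-D3(BJ)/def2-SVP, the gas phase, with a barrier measured from the separated molecules. For the climb itself the calculation gives a 29.2 kcal/mol barrier above the separated molecules, in electronic energy at ωB97M-V/def2-TZVP//B3LYP-D3(BJ)/def2-SVP in the gas phase. The blind forecast of 28.0 kcal/mol for the barrier in electronic energy above the separated molecules at ωB97M-V/def2-TZVP//B3LYP-D3(BJ)/def2-SVP in the gas phase proved 1.2 kcal/mol too low, which counts as a hit.

Now we walk through the kinds of energy, line by line. The next line on our board carries a 29.8 kcal/mol barrier above the separated molecules, in electronic energy with zero-point energy at ωB97M-V/def2-TZVP//B3LYP-D3(BJ)/def2-SVP in the gas phase. Under that line we write a 29.2 kcal/mol barrier above the separated molecules, in enthalpy at ωB97M-V/def2-TZVP//B3LYP-D3(BJ)/def2-SVP in the gas phase. Then we reach a 39.9 kcal/mol barrier above the separated molecules, in free energy (harmonic, 1 atm) at ωB97M-V/def2-TZVP//B3LYP-D3(BJ)/def2-SVP in the gas phase. The treatment of the low modes is our next choice, and it brings a 40.6 kcal/mol barrier above the separated molecules, in free energy (low modes after Grimme, 1 atm) at ωB97M-V/def2-TZVP//B3LYP-D3(BJ)/def2-SVP in the gas phase.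

The standard state fixes the concentration or pressure at which each species is counted, and for dissolved molecules that reference is a set molar concentration. On the molar footing the harmonic line carries a 38.0 kcal/mol barrier above the separated molecules, in free energy (harmonic, 1 M) at ωB97M-V/def2-TZVP//B3LYP-D3(BJ)/def2-SVP in the gas phase. Keeping the low-mode treatment on that footing, we write a 38.7 kcal/mol barrier above the separated molecules, in free energy (low modes after Grimme, 1 M) at ωB97M-V/def2-TZVP//B3LYP-D3(BJ)/def2-SVP in the gas phase.

So far every barrier on the board starts from the separated molecules. The other zero is the complex that the two partners form at the reactant end of the path. Counting from there, the calculation returns a 31.6 kcal/mol barrier above the complex of the two partners, in electronic energy at ωB97M-V/def2-TZVP//B3LYP-D3(BJ)/def2-SVP in the gas phase. How far apart do the two zeros lie at the level of the geometries? Counted from the complex of the two partners the barrier in electronic energy at B3LYP-D3(BJ)/def2-SVP in the gas phase is 3.9 kcal/mol higher than counted from the separated molecules. Keep basis-set superposition in mind: with a double-zeta basis, partners that sit close use each other's basis functions, so the complex and the saddle point both come out a few kcal/mol too low relative to the separated molecules.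

Now we turn to where the step leads. The step closes with a -46.8 kcal/mol reaction energy between the minima at the two ends of the path, in electronic energy at ωB97M-V/def2-TZVP//B3LYP-D3(BJ)/def2-SVP in the gas phase. The same two ends carry a -45.3 kcal/mol reaction energy between the minima at the two ends of the path, in electronic energy at B3LYP-D3(BJ)/def2-SVP in the gas phase. Our last entry is a -49.3 kcal/mol reaction energy between the separate, relaxed molecules of the two sides, in electronic energy at ωB97M-V/def2-TZVP//B3LYP-D3(BJ)/def2-SVP in the gas phase. The blind forecast of -27.0 kcal/mol for the reaction energy in electronic energy between the separate, relaxed molecules of the two sides at ωB97M-V/def2-TZVP//B3LYP-D3(BJ)/def2-SVP in the gas phase proved 22.3 kcal/mol too high.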